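In `O[C:7](O)=[O:5].N/[N:2]=[CH:3]/N>>N[N:2]1[C:7](O)(O)[O:5][CH:3]1N` two new bonds form, C7-N2 and O5-C3, and C7-O5 and C3-N2 each drop to a single bond. A carbon-nitrogen bond forms, a carbon-oxygen bond forms, a carbon-nitrogen double bond becomes a single bond and a carbon-oxygen double bond becomes a single bond: this pattern the step shares with the other members of its class, steps that start from two molecules, all from a public data set, all recomputed alike. Of a structure only the changing bonds, and which of them have an atom in common, decide on membership; 9 non-hydrogen atoms is the largest member's size. One molecule is carbonic acid, whose central carbon C7 carries two hydroxyl groups beside its double bond to O5. The other is an open chain of one carbon and three nitrogen atoms: C3 carries an amino group and a hydrogen beside its double bond to N2, and N2 carries a second amino group. Each new bond joins the carbon of one molecule to the heteroatom at the double bond of the other. What is new in the product is a four-membered ring, running N2, C7, O5, C3 and back to N2, with only single bonds in it. C7 now bears N2, O5 and its two hydroxyl groups; C3 bears N2, O5, its amino group and its hydrogen. N2 is a ring nitrogen bonded to C7, C3 and its amino group, and O5 is a ring oxygen bridging C7 and C3. The geometries come from B3LYP-D3(BJ)/def2-SVP; the barriers, electronic energies in the gas phase, count from the separated molecules. This step's barrier is 36.4 kcal/mol at B3LYP-D3(BJ)/def2-SVP and 35.6 kcal/mol at ωB97M-V/def2-TZVP: it moves by -0.8 kcal/mol. For that change the class's median is +1.0 kcal/mol over 88 steps computed alike; eight of ten lie between -0.4 kcal/mol and +2.4 kcal/mol; this step lies under the lower end of that span. The class's median move, +1.0 kcal/mol, is smaller than the allowance, so it is the allowance that counts; for a next step of this class computed alike, add the class's median to its barrier at B3LYP-D3(BJ)/def2-SVP and allow 1.4 kcal/mol either way for the barrier at ωB97M-V/def2-TZVP: the sum lay that near in eight of ten or more of the steps counted. With nothing added this step's barriers at B3LYP-D3(BJ)/def2-SVP and at ωB97M-V/def2-TZVP lie 0.8 kcal/mol apart; adding the median gives 37.4 kcal/mol and leaves 1.8 kcal/mol: outside the allowance; on this step the median added makes the miss larger, not smaller. This step is itself among the 88 steps counted.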